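The acetoxymethyl member: `CC(=O)OC[C@:5]1(C(F)(F)F)[CH2:6][C:2](=O)[O:4]1>>CC(=O)OC[C:5](C(F)(F)F)=[O:4].O=[C:2]=[CH2:6]`. The 4-nitrophenyl member: `O=[N+]([O-])c1ccc([C@@:5]2(C(F)(F)F)[CH2:6][C:2](=O)[O:4]2)cc1>>O=[C:2]=[CH2:6].O=[N+]([O-])c1ccc([C:5](C(F)(F)F)=[O:4])cc1`. The pair shown is made of two reactions of a single class: from left to right as drawn, a [2+2] cycloreversion of a beta-lactone to a ketene and a carbonyl compound each time.

One change separates the two drawings: the acetoxymethyl group on C5 of the acetoxymethyl member is a 4-nitrophenyl group on C5 of the 4-nitrophenyl member. Left-hand side, in both: one molecule, with a ring of four atoms running C5, C6, C2, O4, a carbonyl oxygen on C2, and a trifluoromethyl group on C5 beside the changed group. Right-hand side, in both: two molecules. One is ketene, made of C2, C6 and the carbonyl oxygen of C2. The other is the carbonyl compound, which holds C5, O4 and both groups of C5.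

Bonds gone: C6-C5 breaks and O4-C2 breaks, so the ring is gone. Bonds the right-hand side has and the left-hand side lacks: C6-C2 rises to a double bond, and C5-O4 rises to a double bond.

The changed group sits directly on C5, one of the atoms whose bonds change, on both sides of the arrow. In the acetoxymethyl member C5 carries the methylene carbon of the group, and the ester oxygen and the acetyl part lie further off. In the 4-nitrophenyl member C5 carries a carbon of the benzene ring, and the nitro group lies further off, at the para position of that ring. On the right-hand side the changed group stands in the carbonyl compound, bonded to C5.

Neither the level nor the medium changes: each number is a reaction energy at B3LYP-D3(BJ)/def2-SVP in the gas phase; a difference of 1.0 kcal/mol or less is too close to call; above that, the lower reaction energy is the more negative or less positive one; either member's reaction energy is a difference between the separate, relaxed molecules of the two sides: right-hand side less left-hand side; structures are not part of the comparison: reactants and products are those of B3LYP-D3(BJ)/def2-SVP, and so are the harmonic frequencies; the conditions behind a free energy are an ideal gas at 1 atm for each molecule, and 298.15 K; two product molecules have more free motion than the one reactant had, and only the free energy counts that gain of entropy. For the reaction energy in electronic energy the calculation returns 36.4 kcal/mol for the acetoxymethyl member and 31.8 kcal/mol for the 4-nitrophenyl member: the 4-nitrophenyl member is lower in reaction energy by 4.6 kcal/mol. In free energy the reaction energy of the acetoxymethyl member is 18.5 kcal/mol and that of the 4-nitrophenyl member 14.5 kcal/mol; the two differ by 4.0 kcal/mol, with the 4-nitrophenyl member the lower. The 4-nitrophenyl member's reaction energy less the acetoxymethyl member's equals the energy of an exchange on paper, in which the 4-nitrophenyl member's reaction runs forwards and the acetoxymethyl member's backwards. The shifts from electronic energy to free energy are -17.9 kcal/mol (the acetoxymethyl member) and -17.3 kcal/mol (the 4-nitrophenyl member); that takes the difference from -4.6 kcal/mol to -4.0 kcal/mol: a change of 0.6 kcal/mol. For 170 pairs from 138 reactions of the class, the median shift of a reaction energy is 17.6 kcal/mol in size, the median change of a difference 0.6 kcal/mol; eight in ten differences change by 1.1 kcal/mol or less; a lower member is named in electronic energy in 136 pairs; in free energy that member stays lower in 124, gives way in none, and the call is too close in 12; that count includes this pair. If a further pair from the class is to be judged, the difference in free energy can be put equal to the one in electronic energy, a rule that is off by 1.1 kcal/mol or less eight times out of ten; in 124 of the 136 ranked pairs the lower member stays the same; single reaction energies are shifted at least twice as much, 17.6 kcal/mol against 0.6 kcal/mol in the median; whether the harmonic treatment is right in itself, these counts do not say. Held against that rule, this pair's difference changes by 0.6 kcal/mol, within the rule's 1.1 kcal/mol; and the 4-nitrophenyl member keeps the lower reaction energy from electronic energy to free energy.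

How often such an estimate holds was counted on some computed cases of the class; for further cases it may hold less often.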